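`CN1[CH2:5][C:6](Oc2ccccc2)=[C:4](C)[CH2:3]1>>Cn1[cH:5][c:6](Oc2ccccc2)[c:4](C)[cH:3]1.[H][H]`

`CN1[CH2:5][C:6](c2ccc([N+](=O)[O-])cc2)=[C:4](C)[CH2:3]1>>Cn1[cH:5][c:6](-c2ccc([N+](=O)[O-])cc2)[c:4](C)[cH:3]1.[H][H]`

The pair shown is made of two reactions of a single class: from left to right as drawn, a loss of dihydrogen from a five-membered ring (a 1,4-elimination across the ring) each time.

The one change between the two left-hand structures is the group on C6: a phenoxy group in the phenoxy member, bound to C6 through its oxygen, and a 4-nitrophenyl group in the 4-nitrophenyl member, bound to C6 through a ring carbon, with the nitro group para to that link. On the left of each reaction stands a single molecule, a five-membered ring made of the nitrogen, C5, C6, C4 and C3. The nitrogen carries a methyl group, C4 carries another, and C6 and C4 share the ring's double bond. C5 and C3 are the two methylene carbons bonded to the nitrogen; C5 holds H5 and C3 holds H3. On the right of each reaction stand two molecules: the ring compound and dihydrogen. The right-hand side has the new H5-H3 bond, and H5-C5 and C3-H3 are gone. In the ring, C6-C4 drops to a single bond, while C5-C6 and C4-C3 each gain double-bond character. The changed group stands on C6 on both sides, so it sits on an atom whose ring bonds change. C6 is also next to C5, the carbon that held H5. C3, the carbon that held H3, lies two bonds from C6, through C4.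

Right-hand side less left-hand side, taken between the separate, relaxed molecules of the two sides: that is either member's reaction energy; only the level changes; the reaction energies stay electronic and in the gas phase; structures are not part of the comparison: reactants and products are those optimised at B3LYP-D3(BJ)/def2-SVP for both levels; which member has the lower, that is the more negative, reaction energy is said only for differences above 1.0 kcal/mol.

The phenoxy member's reaction energy at B3LYP-D3(BJ)/def2-SVP amounts to 8.7 kcal/mol, the 4-nitrophenyl member's to 5.0 kcal/mol: a difference of 3.7 kcal/mol, and the 4-nitrophenyl member lies lower.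

At B3LYP-D3(BJ)/def2-TZVP, 7.7 kcal/mol is computed as the reaction energy of the phenoxy member, 4.1 kcal/mol as that of the 4-nitrophenyl member; the difference comes to 3.6 kcal/mol, and the lower value belongs to the 4-nitrophenyl member.

Subtracting the phenoxy member's reaction energy from the 4-nitrophenyl member's gives the energy of a formal exchange: the 4-nitrophenyl member's reaction forwards, the phenoxy member's backwards.

On going from B3LYP-D3(BJ)/def2-SVP to B3LYP-D3(BJ)/def2-TZVP the reaction energy of the phenoxy member shifts by -1.0 kcal/mol, the one of the 4-nitrophenyl member by -0.9 kcal/mol; with its sign, the difference is -3.7 kcal/mol before and -3.6 kcal/mol after the change, 0.1 kcal/mol apart.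

For this class the count runs over 213 pairs, which draw on 178 reactions: one reaction energy shifts by 1.0 kcal/mol and a pair's difference by 0.1 kcal/mol (median sizes); in eight pairs out of ten the difference changes by 0.2 kcal/mol at most; of 88 pairs with a lower member at B3LYP-D3(BJ)/def2-SVP, that member is still the lower at B3LYP-D3(BJ)/def2-TZVP in 85, the other one in none, and the call is too close in 3; this pair is part of that count.

Looking ahead to the next pair of this class, carry the difference at B3LYP-D3(BJ)/def2-SVP over unchanged; eight times out of ten the difference at B3LYP-D3(BJ)/def2-TZVP lies within 0.2 kcal/mol of that; the ranking is kept in 85 of 88 ranked pairs; single reaction energies are shifted at least twice as much, 1.0 kcal/mol against 0.1 kcal/mol in the median; the accuracy of either level is not what these counts test.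

In this pair the difference changes by 0.1 kcal/mol, within the rule's 0.2 kcal/mol; the ranking is the same both times: the 4-nitrophenyl member lies lower at B3LYP-D3(BJ)/def2-SVP and at B3LYP-D3(BJ)/def2-TZVP.

How often such an estimate holds was counted on some computed cases of the class; for further cases it may hold less often.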